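Notes to self. The dipole `[S-:5][N+:3]#[C:9]c1ccccc1` carries a phenyl group on C9, then comes N3, then S5 at the end, with the formal plus on N3 and the formal minus on S5. The alkyne `C[C:8]#[C:4]C` has one methyl group on C8 and one on C4. C9-C8 and S5-C4 are the new bonds, and they close a five-membered ring.

The step drawn here, read from left to right, is a 1,3-dipolar cycloaddition of a nitrile sulfide to an alkyne.

The forecaster reasoned that nitrile sulfides are reactive high-energy dipoles. It thought the large soft sulfur end should be a good partner for an alkyne carbon. The phenyl group on C9 was thought to stabilise the dipole somewhat and raise the barrier slightly. The methyl groups were thought to raise the alkyne pi energy and help the dipole act as acceptor. The forecaster expected one concerted barrier above the separated molecules. For the overall energy, the forecaster reasoned that two pi bonds are traded for two sigma bonds and a new aromatic ring. It also thought the starting dipole is an energetic species. The forecaster expected the step to run downhill.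

Time for energies. Energies are given in electronic energy at ωB97M-V/def2-TZVP//B3LYP-D3(BJ)/def2-SVP in the gas phase, unless something else is named, and a barrier is counted from the separated molecules.

On the climb itself, the calculation arrives at a barrier in electronic energy above the separated molecules at ωB97M-V/def2-TZVP//B3LYP-D3(BJ)/def2-SVP in the gas phase that comes to 15.1 kcal/mol. The blind forecast of 12.0 kcal/mol for the barrier in electronic energy above the separated molecules at ωB97M-V/def2-TZVP//B3LYP-D3(BJ)/def2-SVP in the gas phase was 3.1 kcal/mol too low.

The step as a whole comes with a -81.9 kcal/mol reaction energy in electronic energy between the separate, relaxed molecules of the two sides at ωB97M-V/def2-TZVP//B3LYP-D3(BJ)/def2-SVP in the gas phase. The blind forecast of -60.0 kcal/mol for the reaction energy in electronic energy between the separate, relaxed molecules of the two sides at ωB97M-V/def2-TZVP//B3LYP-D3(BJ)/def2-SVP in the gas phase was 21.9 kcal/mol too high.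

Now the same saddle point in other kinds of energy, one at a time. With the zero-point term in, there is a barrier in electronic energy with zero-point energy above the separated molecules at ωB97M-V/def2-TZVP//B3LYP-D3(BJ)/def2-SVP in the gas phase that comes to 16.1 kcal/mol. Next stop is enthalpy, with a barrier in enthalpy above the separated molecules at ωB97M-V/def2-TZVP//B3LYP-D3(BJ)/def2-SVP in the gas phase that comes to 15.6 kcal/mol.

The free energy of activation is the gap in Gibbs energy between the saddle point and the separated reactants, the quantity that enters a rate constant.

The first version of it is a barrier in free energy (harmonic, 1 atm) above the separated molecules at ωB97M-V/def2-TZVP//B3LYP-D3(BJ)/def2-SVP in the gas phase that comes to 27.8 kcal/mol. The treatment of the low modes gives a barrier in free energy (low modes after Grimme, 1 atm) above the separated molecules at ωB97M-V/def2-TZVP//B3LYP-D3(BJ)/def2-SVP in the gas phase that comes to 28.0 kcal/mol. Changing the standard state gives a barrier in free energy (harmonic, 1 M) above the separated molecules at ωB97M-V/def2-TZVP//B3LYP-D3(BJ)/def2-SVP in the gas phase that comes to 25.9 kcal/mol. Both changes at once give a barrier in free energy (low modes after Grimme, 1 M) above the separated molecules at ωB97M-V/def2-TZVP//B3LYP-D3(BJ)/def2-SVP in the gas phase that comes to 26.1 kcal/mol.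

Now the level of theory, geometries untouched. With the saddle point and the minima on both sides kept as optimised at B3LYP-D3(BJ)/def2-SVP, the barrier in electronic energy above the separated molecules in the gas phase comes to 11.5 kcal/mol at B3LYP-D3(BJ)/def2-SVP, 16.1 kcal/mol at M06-2X/6-311+G(d,p), 16.7 kcal/mol at ωB97X-D/6-311+G(d,p) and 15.1 kcal/mol at ωB97M-V/def2-TZVP. Against the geometry's own level, going from B3LYP-D3(BJ)/def2-SVP to M06-2X/6-311+G(d,p)//B3LYP-D3(BJ)/def2-SVP, in electronic energy in the gas phase, raises the barrier, counted from the separated molecules, by 4.5 kcal/mol. The second comparison runs the same way: going from B3LYP-D3(BJ)/def2-SVP to ωB97X-D/6-311+G(d,p)//B3LYP-D3(BJ)/def2-SVP, in electronic energy in the gas phase, raises the barrier, counted from the separated molecules, by 5.1 kcal/mol.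

Last come the continuum media, four in all. Going from the gas phase to a conductor-like polarizable continuum model of acetonitrile at B3LYP-D3(BJ)/def2-SVP, in electronic energy, raises the barrier, counted from the separated molecules, by 2.3 kcal/mol. Going from the gas phase to the SMD (solvation model based on density) continuum model of acetonitrile at B3LYP-D3(BJ)/def2-SVP, in electronic energy, raises the barrier, counted from the separated molecules, by 3.5 kcal/mol. Then the other medium, in the same two models. Going from the gas phase to a conductor-like polarizable continuum model of toluene at B3LYP-D3(BJ)/def2-SVP, in electronic energy, raises the barrier, counted from the separated molecules, by 1.2 kcal/mol. Going from the gas phase to the SMD (solvation model based on density) continuum model of toluene at B3LYP-D3(BJ)/def2-SVP, in electronic energy, raises the barrier, counted from the separated molecules, by 3.0 kcal/mol.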